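I start with the drawn reactant, `CC1N[NH:6][CH:3]1[CH:2]=[C:7]=[O:9]`. It has a ring made of two carbons and two nitrogens. One ring carbon bears a methyl group. The other ring carbon is C3, and it bears the side chain. That chain begins at C2, which is double-bonded to C7, and C7 is double-bonded to O9. So C7 carries two double bonds. N6 is a ring nitrogen with one hydrogen. It is bonded to C3 and to the other ring nitrogen.

Now the product, `CC1N[NH:6][C:7](=[O:9])[CH:2]=[CH:3]1`. Here N6 is bonded to C7. So N6-C7 forms. N6 and C3 are no longer joined, so N6-C3 breaks. C7-C2 drops to a single bond. C2-C3 rises to a double bond. C7 keeps its oxygen as a carbonyl group beside N6. The product ring counts six atoms, so the ring has grown by C2 and C7.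

I commit to the picture. N6 moves from C3 to C7, across C2. At the saddle point the reacting atoms N6, C3, C2 and C7 form a ring of four atoms. All of this happens in the same step.

What do I still need? How high is the barrier for this shift of nitrogen? How much does the step give back? And how does the barrier move when the level changes while the geometries stay?

I fix the convention now: energies are given in electronic energy at B3LYP-D3(BJ)/def2-SVP in the gas phase, unless something else is named, and a barrier is counted from the minimum at the reactant end of the path. For the climb the calculation gives a 26.0 kcal/mol barrier in electronic energy above the minimum at the reactant end of the path at B3LYP-D3(BJ)/def2-SVP in the gas phase. For the whole step it gives a -52.4 kcal/mol reaction energy in electronic energy between the minima at the two ends of the path at B3LYP-D3(BJ)/def2-SVP in the gas phase.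

Next I take the level that differs from the geometry's own only by name of the added term. The calculation gives a 26.5 kcal/mol barrier in electronic energy above the minimum at the reactant end of the path at B3LYP/def2-SVP//B3LYP-D3(BJ)/def2-SVP in the gas phase. As for the shift, going from B3LYP-D3(BJ)/def2-SVP to B3LYP/def2-SVP//B3LYP-D3(BJ)/def2-SVP, in electronic energy in the gas phase, moves the barrier, counted from the minimum at the reactant end of the path, by 0.5 kcal/mol, which counts as about the same. The step as a whole comes out as a -51.3 kcal/mol reaction energy in electronic energy between the minima at the two ends of the path at B3LYP/def2-SVP//B3LYP-D3(BJ)/def2-SVP in the gas phase.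

I move on to the next name. There the calculation gives a 32.0 kcal/mol barrier in electronic energy above the minimum at the reactant end of the path at M06-2X/def2-TZVP//B3LYP-D3(BJ)/def2-SVP in the gas phase. Against the geometry's own level, going from B3LYP-D3(BJ)/def2-SVP to M06-2X/def2-TZVP//B3LYP-D3(BJ)/def2-SVP, in electronic energy in the gas phase, raises the barrier, counted from the minimum at the reactant end of the path, by 6.0 kcal/mol. The calculation gives a -47.8 kcal/mol reaction energy in electronic energy between the minima at the two ends of the path at M06-2X/def2-TZVP//B3LYP-D3(BJ)/def2-SVP in the gas phase for the step.

One level remains. The calculation gives a 30.5 kcal/mol barrier in electronic energy above the minimum at the reactant end of the path at ωB97M-V/def2-TZVP//B3LYP-D3(BJ)/def2-SVP in the gas phase. It also gives a -46.9 kcal/mol reaction energy in electronic energy between the minima at the two ends of the path at ωB97M-V/def2-TZVP//B3LYP-D3(BJ)/def2-SVP in the gas phase. For the barrier, going from B3LYP-D3(BJ)/def2-SVP to ωB97M-V/def2-TZVP//B3LYP-D3(BJ)/def2-SVP, in electronic energy in the gas phase, raises the barrier, counted from the minimum at the reactant end of the path, by 4.5 kcal/mol.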